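Let us start at the board with a ring of five atoms, the ring in which the bonds change, and put up the two molecules that supply them. `CC(=O)/[CH:4]=[N+:5](/C)[O-:1]` brings three of the atoms, C4, N5 and O1, joined in a row, with a positive charge drawn on N5 and a negative charge on O1. `CC[C:3]#[C:6]C` brings the other two, C3 and C6, joined by a triple bond.

Now we look at what hangs on these atoms. C4 carries a hydrogen and a carbonyl group, and N5 carries a methyl group. C3 carries an ethyl group and C6 a methyl group. The two ends of the triple bond differ, and the row of three atoms can join them in two ways.

We write one way as path 2: `CC(=O)/[CH:4]=[N+:5](/C)[O-:1].CC[C:3]#[C:6]C>>CC[C:3]1=[C:6](C)[O:1][N:5](C)[C@@H:4]1C(C)=O`. Here C4-C3 forms and O1-C6 forms. Reading round the ring of `CC[C:3]1=[C:6](C)[O:1][N:5](C)[C@@H:4]1C(C)=O`, we meet O1, N5, C4, C3 and C6, with the ethyl group on the ring carbon next to C4. We write the other way as path 1: `CC(=O)/[CH:4]=[N+:5](/C)[O-:1].CC[C:3]#[C:6]C>>CC[C:3]1=[C:6](C)[C@@H:4](C(C)=O)[N:5](C)[O:1]1`. The pairing is crossed: C4-C6 forms and O1-C3 forms. Reading round the ring of `CC[C:3]1=[C:6](C)[C@@H:4](C(C)=O)[N:5](C)[O:1]1`, we meet O1, N5, C4, C6 and C3, with a methyl group on the ring carbon next to C4.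

On either path, two bonds form and C4-N5 drops to a single bond. C3-C6, drawn triple at the start, is drawn double in the product. The drawn charges on N5 and O1 are gone.

That leaves three questions on the board. How far has each new bond come at each transition state? Do the two transition states differ in their charges? How high is each barrier?

To speak of how far a bond has come, we need a yardstick: the bond orders are of Wiberg's kind, in the IAO basis and the charges are IAO charges, at B3LYP-D3(BJ)/def2-SVP. We take path 2 up to its transition state, where the reacting atoms form a ring of five atoms and the carbonyl group on C4 is s-trans. The optimised structure has both new bonds in view: C4-C3 stands at 33% of its change in bond order at the transition state of path 2, and O1-C6 stands at 31% of its change in bond order.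

Now the crossed pairing, again with a ring of five reacting atoms and again s-trans. C4-C6 stands at 33% of its change in bond order at the transition state of path 1, and O1-C3 stands at 32% of its change in bond order. For this pair, the calculation adds that C4-C6 and O1-C3 are about equally far along at the transition state of path 1. And where on the path do these saddle points sit? The transition state is early in both paths.

Next, the charges. We take the two carbons of the triple bond, the one bonding to C4 and then the one bonding to O1. The computed structure of the one path has a charge of -0.09 e on C3 at the transition state of path 2 and a charge of 0.01 e on C6. The crossed pairing has a charge of -0.09 e on C6 at the transition state of path 1 and a charge of 0.01 e on C3. For the atoms of the other partner, the two paths are about the same in the charge on C4 and the charge on O1, all at the transition state.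

We turn to the energies. What follows is electronic energy at ωB97M-V/def2-TZVP on geometries from B3LYP-D3(BJ)/def2-SVP in the gas phase, with each barrier counted from the separated molecules, wherever nothing else is named. How high does each path go? The barrier in electronic energy above the separated molecules at ωB97M-V/def2-TZVP//B3LYP-D3(BJ)/def2-SVP in the gas phase on path 1, 12.5 kcal/mol, and that on path 2, 12.3 kcal/mol, are about the same. Written as a gap, the barrier in electronic energy above the separated molecules at ωB97M-V/def2-TZVP//B3LYP-D3(BJ)/def2-SVP in the gas phase of path 2 and that of path 1 lie 0.2 kcal/mol apart, which counts as about the same. Setting the paths side by side, path 2 and path 1 lie too close to name a winner.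

We still have the two rings at the end of the paths to compare: the reaction energy in electronic energy between the separate, relaxed molecules of the two sides at ωB97M-V/def2-TZVP//B3LYP-D3(BJ)/def2-SVP in the gas phase on path 1, -50.4 kcal/mol, and that on path 2, -50.5 kcal/mol, are about the same.

The last line on the board goes back to the barriers: the barrier in electronic energy above the separated molecules at B3LYP-D3(BJ)/def2-SVP in the gas phase on path 1, 8.4 kcal/mol, and that on path 2, 8.2 kcal/mol, are about the same.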